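Two molecules meet here, `C[C:6]#[N+:1][N-:4]c1ccc([N+](=O)[O-])cc1` and `N#CC[N:9]=[CH2:5]`. In the first, C6 carries a methyl group and N4 carries a phenyl ring with a nitro group para to N4. N1 stands between them with a formal positive charge, and N4 bears a formal negative charge. In the second, N9 carries a cyanomethyl group, and C5 is the methylene end of the double bond to N9.

The change as drawn is `C[C:6]#[N+:1][N-:4]c1ccc([N+](=O)[O-])cc1.N#CC[N:9]=[CH2:5]>>C[C:6]1=[N:1][N:4](c2ccc([N+](=O)[O-])cc2)[CH2:5][N:9]1CC#N`.

As drawn, from left to right, this step is a 1,3-dipolar cycloaddition of a nitrile imine to an imine.

Two bonds form in the step: C6-N9 and N4-C5. N9-C5 drops to a single bond, and C6-N1 drops from a triple to a double bond. The product holds a five-membered ring.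

How high is the barrier on the way there? And what happens to that number when the kind of energy or the starting point of the count is changed?

Here the level is ωB97M-V/def2-TZVP//B3LYP-D3(BJ)/def2-SVP in the gas phase, energies are told in electronic energy and a barrier is measured from the separated molecules, save where something else is named. For this step the calculation gives a barrier of 3.2 kcal/mol at ωB97M-V/def2-TZVP//B3LYP-D3(BJ)/def2-SVP in the gas phase, in electronic energy, above the separated molecules.

What does each further term bring? Zero-point energy is the first to join the bare electronic energy, and with it the step has a barrier of 4.3 kcal/mol at ωB97M-V/def2-TZVP//B3LYP-D3(BJ)/def2-SVP in the gas phase, in electronic energy with zero-point energy, above the separated molecules. Enthalpy comes next, with a barrier of 3.8 kcal/mol at ωB97M-V/def2-TZVP//B3LYP-D3(BJ)/def2-SVP in the gas phase, in enthalpy, above the separated molecules.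

The next term brings the quantity that enters the rate constant of a step: the difference between the saddle point and the starting point of the count once thermal motion at a set temperature is included.

Here the step carries a barrier of 17.4 kcal/mol at ωB97M-V/def2-TZVP//B3LYP-D3(BJ)/def2-SVP in the gas phase, in free energy (harmonic, 1 atm), above the separated molecules. The treatment of the low modes is the next thing to vary, and it brings a barrier of 18.3 kcal/mol at ωB97M-V/def2-TZVP//B3LYP-D3(BJ)/def2-SVP in the gas phase, in free energy (low modes after Grimme, 1 atm), above the separated molecules.

That leaves the standard state. Changing it for the harmonic treatment gives a barrier of 15.5 kcal/mol at ωB97M-V/def2-TZVP//B3LYP-D3(BJ)/def2-SVP in the gas phase, in free energy (harmonic, 1 M), above the separated molecules. With both changes made, the step has a barrier of 16.4 kcal/mol at ωB97M-V/def2-TZVP//B3LYP-D3(BJ)/def2-SVP in the gas phase, in free energy (low modes after Grimme, 1 M), above the separated molecules.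

From where is the climb counted? Up to here every value has started from the separated molecules. The two partners also form a complex, the minimum at the reactant end of the path, and that minimum is a second zero.

Counted from there, the step has a barrier of 13.8 kcal/mol at ωB97M-V/def2-TZVP//B3LYP-D3(BJ)/def2-SVP in the gas phase, in electronic energy, above the complex of the two partners. The same saddle point also carries a barrier of 14.8 kcal/mol at ωB97M-V/def2-TZVP//B3LYP-D3(BJ)/def2-SVP in the gas phase, in free energy (low modes after Grimme, 1 M), above the complex of the two partners.

Where does the path end? It ends at the ring.

The step has a reaction energy of -53.1 kcal/mol at ωB97M-V/def2-TZVP//B3LYP-D3(BJ)/def2-SVP in the gas phase, in electronic energy, between the minima at the two ends of the path.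

The calculation also gives a reaction energy of -49.5 kcal/mol at B3LYP-D3(BJ)/def2-SVP in the gas phase, in electronic energy, between the minima at the two ends of the path.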